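Notes to self on the azide plus enol ether step, `C[Si](C)(C)[N:8]=[N+:2]=[N-:5].CO[C:1](C)=[CH2:4]>>CO[C@:1]1(C)[N:8]([Si](C)(C)C)[N:2]=[N:5][CH2:4]1`. The bonds that change as drawn: N8-C1 forms and N5-C4 forms. In the drawings C1-C4 drops to a single bond, and so does N8-N2. The azide is `C[Si](C)(C)[N:8]=[N+:2]=[N-:5]`, with the silyl group on N8 and the formal negative charge on the terminal N5. The alkene is `[CH2:4]=[C:1](C)OC`, where C1 carries both the methoxy group and a methyl group, and C4 is the methylene end. At the transition state the reacting atoms C1, N8, N2, N5 and C4 form a ring of five atoms, and the product `CO[C@@]1(C)CN=NN1[Si](C)(C)C` keeps those atoms as its ring.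

Questions for later. How high is the saddle point? How does that height change with the kind of energy quoted? How does it change when another level is put on the same geometries?

Convention before any number: the level is ωB97M-V/def2-TZVP//B3LYP-D3(BJ)/def2-SVP in the gas phase and the energies are given in electronic energy, unless something else is named; a barrier is counted from the separated molecules. With that fixed, the calculation gives a barrier in electronic energy above the separated molecules at ωB97M-V/def2-TZVP//B3LYP-D3(BJ)/def2-SVP in the gas phase that comes to 24.8 kcal/mol.

Now the kinds of energy, one at a time. For the vibrational ground level, going from electronic energy to electronic energy with zero-point energy at B3LYP-D3(BJ)/def2-SVP in the gas phase moves the barrier, counted from the separated molecules, by 0.9 kcal/mol, which counts as about the same. Next, going from electronic energy to enthalpy at B3LYP-D3(BJ)/def2-SVP in the gas phase moves the barrier, counted from the separated molecules, by 0.3 kcal/mol, which counts as about the same. The enthalpy of activation is the electronic climb plus the zero-point and thermal corrections, taken as the difference between the saddle point and the starting molecules. As a barrier this step has a barrier in enthalpy above the separated molecules at ωB97M-V/def2-TZVP//B3LYP-D3(BJ)/def2-SVP in the gas phase that comes to 25.1 kcal/mol. Then the free energy: going from electronic energy to free energy (harmonic, 1 atm) at B3LYP-D3(BJ)/def2-SVP in the gas phase raises the barrier, counted from the separated molecules, by 14.7 kcal/mol. That leaves a barrier in free energy (harmonic, 1 atm) above the separated molecules at ωB97M-V/def2-TZVP//B3LYP-D3(BJ)/def2-SVP in the gas phase that comes to 39.5 kcal/mol. With the other treatment of the low modes, the computed value is a barrier in free energy (low modes after Grimme, 1 atm) above the separated molecules at ωB97M-V/def2-TZVP//B3LYP-D3(BJ)/def2-SVP in the gas phase that comes to 39.8 kcal/mol.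

Now the level, same geometries throughout: keeping the structures of the saddle point and of the minima on both sides as B3LYP-D3(BJ)/def2-SVP gave them, the barrier in electronic energy above the separated molecules in the gas phase is 18.0 kcal/mol at B3LYP-D3(BJ)/def2-SVP, 23.0 kcal/mol at B3LYP-D3(BJ)/def2-TZVP, 27.5 kcal/mol at M06-2X/def2-TZVP, 27.0 kcal/mol at ωB97X-D/def2-TZVP and 24.8 kcal/mol at ωB97M-V/def2-TZVP. Against the geometry's own level, going from B3LYP-D3(BJ)/def2-SVP to B3LYP-D3(BJ)/def2-TZVP//B3LYP-D3(BJ)/def2-SVP, in electronic energy in the gas phase, raises the barrier, counted from the separated molecules, by 5.0 kcal/mol. Likewise, going from B3LYP-D3(BJ)/def2-SVP to M06-2X/def2-TZVP//B3LYP-D3(BJ)/def2-SVP, in electronic energy in the gas phase, raises the barrier, counted from the separated molecules, by 9.5 kcal/mol. And going from B3LYP-D3(BJ)/def2-SVP to ωB97X-D/def2-TZVP//B3LYP-D3(BJ)/def2-SVP, in electronic energy in the gas phase, raises the barrier, counted from the separated molecules, by 9.0 kcal/mol.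

One item still open from the kinds of energy, the standard state: going from electronic energy to free energy (harmonic, 1 M) at B3LYP-D3(BJ)/def2-SVP in the gas phase raises the barrier, counted from the separated molecules, by 12.8 kcal/mol. The number I will want to quote for that standard state is a barrier in free energy (harmonic, 1 M) above the separated molecules at ωB97M-V/def2-TZVP//B3LYP-D3(BJ)/def2-SVP in the gas phase that comes to 37.6 kcal/mol.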